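`O=[C:3]1[CH:7]=[C:5](c2ccncc2)[C@@H:2]1F>>O=[C:3]=[CH:7]/[C:5](c1ccncc1)=[CH:2]\F`

`CC(=O)[C:5]1=[CH:7][C:3](=O)[C@@H:2]1F>>CC(=O)/[C:5]([CH:7]=[C:3]=O)=[CH:2]/F`

As drawn, from left to right, either reaction is an electrocyclic ring opening of a cyclobutenone to a vinylketene.

The single change between the two structures is the group on C5: a 4-pyridyl ring in the 4-pyridyl member, an acetyl group in the acetyl member. Each reactant is a cyclobutenone, with a ring of four carbon atoms. In that ring, C3 is the carbonyl carbon, C7 carries one hydrogen and is joined to C5 by the ring double bond, and C2 carries one hydrogen and one fluorine and is bonded to both C5 and C3. In both members one bond breaks, C3-C2, and the ring opens; as drawn, no bond forms between atoms that were unconnected. In the same step, C3-C7 rises to a double bond, C5-C2 rises to a double bond, and C7-C5 drops to a single bond. The changed group stands on C5, which is no end of the breaking bond but is directly bonded to C2, one of its ends. Each product is an open-chain vinylketene: the oxygen, C3 and C7 make up the ketene unit, and C7 is bonded to C5, which bears the changed group and is double-bonded to C2, still carrying its hydrogen and fluorine.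

The two barriers have one kind of zero: the reactant at its lowest located minimum; a gap is called only where it is larger than 1.0 kcal/mol; the energies in both media rest on the geometries optimised in the gas phase; the kind of energy and the level stay the same throughout: electronic energy, at B3LYP-D3(BJ)/def2-SVP.

In the gas phase, the 4-pyridyl member has a barrier of 33.8 kcal/mol and the acetyl member one of 32.8 kcal/mol: the two lie 1.0 kcal/mol apart, too close to call.

The barriers in a conductor-like polarizable continuum model of acetonitrile are 35.2 kcal/mol for the 4-pyridyl member and 33.7 kcal/mol for the acetyl member: the acetyl member has the lower one, by 1.5 kcal/mol.

Set against the gas phase, the conductor-like model of acetonitrile moves the 4-pyridyl member's barrier by +1.4 kcal/mol and the acetyl member's by +0.9 kcal/mol; the gap, the acetyl member's barrier less the 4-pyridyl member's, goes from -1.0 kcal/mol to -1.5 kcal/mol: a move of 0.5 kcal/mol.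

For the 350 pairs counted in this class, which 307 reactions make up, the sizes of the moves have these medians: 1.4 kcal/mol for a barrier, 0.4 kcal/mol for a gap; for eight of ten gaps the move is 0.7 kcal/mol or less; among the 237 pairs with a called gap in the gas phase the order is the same in the conductor-like model of acetonitrile for 213, the other way round for none and too close to call for 24; the count holds this pair too.

When a further pair of the class is taken up, the gap in the gas phase stands for the gap in the conductor-like model of acetonitrile, give or take 0.7 kcal/mol in eight cases of ten; a barrier by itself moves by 1.4 kcal/mol in the median, at least twice as far as a gap (0.4 kcal/mol); these numbers are on the change of medium alone, not on how true the continuum model is.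

This pair's own move of the gap, 0.5 kcal/mol, lies within the 0.7 kcal/mol of eight in ten; in the gas phase the two are too close to call; in the conductor-like model of acetonitrile the acetyl member has the lower barrier.

How often such an estimate holds was counted on some computed cases of the class; for further cases it may hold less often.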